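The structure to read is `[C@@H]1(NC(c2cc(OC)ccc2)=O)[C@H](O)[C@@H](CO)O[C@H]1n1cn[c:3]2[c:5](ncnc12)[NH:6][C:4](C(C)C)=[O:2]`. Start at the methoxy group on the benzene ring at one end. The benzoyl carbonyl on that ring leads through an amide nitrogen to the sugar ring, which also carries a hydroxyl group and a hydroxymethyl group and joins a ring nitrogen of the fused purine rings. At the far side of the purine, C5 bears N6, and N6 holds H6 and the acyl carbon C4. C4 bears O2 and an isopropyl group. The moving part is C4-N6. The motion is a turn around the carbon-nitrogen bond of an N-aryl amide.

The forecaster was given the kind of step, the drawing and a short note on the start, and no number. It reasoned first that turning C4-N6 broke the overlap between the lone pair on N6 and the carbonyl, but that this lone pair was already shared, as the electron-poor purine pulled on N6 through C5 and left the amide resonance weaker than in an ordinary anilide. At the saddle, it argued, N6 could keep or even strengthen its donation into the ring while the acyl group stood roughly perpendicular, which cheapened the twist further and put the barrier below that of a plain amide. Against this it weighed the starting form, a flat conjugated arrangement with O2 beside C5 and H6 directed toward a ring nitrogen in a weak attractive contact, all of which it took rotation to give up, mistakenly in the case of that contact, which depends on the torsion about C5-N6 rather than C4-N6. The branched isopropyl group also became crowded as it swung toward the purine, which led the forecaster to place the end form above the start and to call the path uphill overall. It judged that the ring could tilt to relieve the little strain this added at the saddle. Finally it committed to a stretched axis at the saddle, as the double-bond character disappeared and N6 became slightly pyramidal.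

A neural network potential named OrbMol v2 produced structures and energies. In the first minimum C5 stands on the side of O2, and in the second minimum H6 does. Barriers start from the starting minimum, as gas-phase electronic energy. The route between the minima crosses a saddle point 6.9 kcal/mol above the start. The path was followed from a single initial conformer. The guess for the barrier, 14.5 kcal/mol, was 7.6 kcal/mol too high. The end lies at 0.3 kcal/mol against the start, which counts as level. OrbMol v2 imitates ωB97M-V with def2-TZVPD. C4-N6 is 1.46 Å at the saddle, against 1.39 Å in the first minimum and 1.40 Å in the second minimum. The forecast of 1.44 Å for the axis at the saddle point ended up 0.02 Å too short. C4-O2 is 1.21 Å in the first minimum, 1.20 Å at the transition state and 1.21 Å in the second minimum. The sum of the three bond angles at N6 is 354° in the first minimum, about 345° at the saddle and 359° in the second minimum. The dihedral angle O2-C4-N6-H6 is about 160° in the first minimum, 80° in the transition structure and about 15° in the second minimum, and the torsion angle O2-C4-N6-C5 goes from about 5° in the first minimum to -59° in the transition structure and to about -150° in the second minimum. At the transition state C5 and H6 straddle the carbonyl plane and lean toward O2. A turn about C5-N6 comes with the motion: the tilt about C5-N6, counted from flat, goes from about 50° in the first minimum to about 35° in the transition state and to about 25° in the second minimum. Just one of the two ways over the top was calculated.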